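Student: What stands on each side of this step, and which bonds between the labelled atoms change?

Tutor: Read the groups off the drawing: `CC(C)Oc1cc[c:8](-[c:5]2[n:2][o:6][c:7](=O)[o:4]2)cn1>>CC(C)Oc1cc[c:8]([N:2]=[C:5]=[O:4])cn1.O=[C:7]=[O:6]`. On the left, C8 is a pyridine carbon that carries a dioxazolone ring through C5, and it lies para to the ring carbon bearing the isopropoxy group; that carbon is next to the pyridine nitrogen. The step drawn here, read from left to right, is a loss of carbon dioxide from a dioxazolone to an isocyanate (the Lossen type).

The left side is one molecule. Its dioxazolone is a five-membered ring of two carbons, two oxygens and one nitrogen, and one of those carbons also bears a carbonyl oxygen outside the ring. In the labels, C7 is that carbonyl carbon; O4 links it to C5, and O6 links it to N2.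

The right side is two molecules: `CC(C)Oc1cc[c:8]([N:2]=[C:5]=[O:4])cn1`, an isocyanate on C8, and `O=[C:7]=[O:6]`, carbon dioxide. One new bond appears on the right, C8-N2, which puts the nitrogen directly on the pyridine ring. Three bonds are gone: C8-C5, which tied the dioxazolone to the pyridine; N2-O6, inside the ring; and C7-O4, inside the ring as well.

C5, N2 and O4 make up the chain of the isocyanate, with N2 at the pyridine end and O4 at the free end; C5-O4, single as drawn on the left, rises to a double bond. C7 and O6 stand in carbon dioxide, where O6-C7, also single as drawn on the left, rises to a double bond. The carbonyl oxygen on C7 is the other oxygen of carbon dioxide.

A single level serves throughout, B3LYP-D3(BJ)/def2-SVP in the gas phase, for geometries and harmonic frequencies too; for both reaction energies the reactant side's energy is taken off the product side's: a difference between the separate, relaxed molecules of the two sides; in this class one molecule becomes two. This step's reaction energy is -39.4 kcal/mol in electronic energy and -42.1 kcal/mol with zero-point energy: a correction of -2.7 kcal/mol. Every vibration keeps some energy even at absolute zero, its zero-point energy; where one molecule splits, some of its vibrations turn into translation and rotation of the two parts, which takes from the product side's zero-point energy. Over 8,144 computed steps of every class in which one molecule becomes two (up to 24 non-hydrogen atoms), the median of the corrections is -3.8 kcal/mol and four in five fall between -5.0 kcal/mol and -2.4 kcal/mol; for any such step of a class not counted here: take 3.8 kcal/mol off its electronic reaction energy; margin 1.4 kcal/mol. For the 256 steps counted in this class alone the correction has a median of -2.6 kcal/mol and spans -2.8 kcal/mol to -2.5 kcal/mol in four cases of five; this step's own correction lies inside that range. For a further step of the class: take 2.6 kcal/mol off its electronic reaction energy to obtain the one with zero-point energy; margin 0.2 kcal/mol (how far that range reaches from its median); it is the correction's spread that the margin measures: how accurate the reaction energy is at this level is another matter. For this step the count of molecules alone leads to -43.2 kcal/mol, the calculation to -42.1 kcal/mol: a gap of 1.1 kcal/mol, inside the count's margin of 1.4 kcal/mol. The class's rule on this step: -39.4 kcal/mol less 2.6 kcal/mol gives -42.0 kcal/mol, 0.1 kcal/mol from the computed -42.1 kcal/mol, inside the class's margin of 0.2 kcal/mol; on this step the class's rule is the closer of the two.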